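Let me look at what is drawn: `CC/[C:7]([CH+][CH:3]=[CH2:2])=[CH:9]\CC>>CC[C:7]1=C[CH+:3][CH2:2][C@@H:9]1CC`. C2 is a bare methylene end, with C3 next to it. C9 carries one hydrogen and an ethyl group. C7, bonded to C9, carries the second ethyl group. Between C3 and C7 stands an unlabelled carbon with the formal positive charge. So the chain runs over five carbons, with a double bond at each end, and its terminal atoms are C2 and C9. C2-C9 forms. C2-C3 drops to a single bond. C7-C9 drops to a single bond. The bond between C7 and the unlabelled central carbon rises to a double bond. On the right the formal charge stands on C3. The product holds a five-membered ring with both ethyl groups on it.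

The step drawn here, read from left to right, is a 4 pi electrocyclic ring closure of a pentadienyl cation.

Now my questions. How high is the barrier of this closure? Is that one number, or does it move when I change the kind of energy, the level or the medium? And where does the step end? I take them in turn.

What follows is electronic energy at ωB97M-V/def2-TZVP on geometries from B3LYP-D3(BJ)/def2-SVP in the gas phase wherever nothing else is named, with each barrier counted from the reactant at its lowest located minimum. I start the ladder with a barrier in electronic energy above the reactant at its lowest located minimum at ωB97M-V/def2-TZVP//B3LYP-D3(BJ)/def2-SVP in the gas phase that comes to 8.4 kcal/mol. The next rung is a barrier in electronic energy with zero-point energy above the reactant at its lowest located minimum at ωB97M-V/def2-TZVP//B3LYP-D3(BJ)/def2-SVP in the gas phase that comes to 7.8 kcal/mol. After it comes a barrier in enthalpy above the reactant at its lowest located minimum at ωB97M-V/def2-TZVP//B3LYP-D3(BJ)/def2-SVP in the gas phase that comes to 7.1 kcal/mol. Then I reach a barrier in free energy (harmonic, 1 atm) above the reactant at its lowest located minimum at ωB97M-V/def2-TZVP//B3LYP-D3(BJ)/def2-SVP in the gas phase that comes to 9.3 kcal/mol. The treatment of the low modes is the next thing to change, and I note a barrier in free energy (low modes after Grimme, 1 atm) above the reactant at its lowest located minimum at ωB97M-V/def2-TZVP//B3LYP-D3(BJ)/def2-SVP in the gas phase that comes to 8.7 kcal/mol.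

The standard state comes last on this ladder. The standard state of a free energy for a dissolved species is the reference concentration to which that species is referred. For the harmonic modes I note a barrier in free energy (harmonic, 1 M) above the reactant at its lowest located minimum at ωB97M-V/def2-TZVP//B3LYP-D3(BJ)/def2-SVP in the gas phase that comes to 9.3 kcal/mol. For the low modes I note a barrier in free energy (low modes after Grimme, 1 M) above the reactant at its lowest located minimum at ωB97M-V/def2-TZVP//B3LYP-D3(BJ)/def2-SVP in the gas phase that comes to 8.7 kcal/mol.

Now the level of theory. Keeping the structures of the saddle point and of the minima on both sides as B3LYP-D3(BJ)/def2-SVP gave them, the barrier in electronic energy above the reactant at its lowest located minimum in the gas phase is 10.4 kcal/mol at B3LYP-D3(BJ)/def2-SVP, 9.3 kcal/mol at M06-2X/6-31G(d), 8.5 kcal/mol at PBE0-D3(BJ)/def2-SVP, 9.7 kcal/mol at ωB97X-D/def2-TZVP and 8.4 kcal/mol at ωB97M-V/def2-TZVP. Three shifts against the level of the geometry remain to be noted. Going from B3LYP-D3(BJ)/def2-SVP to M06-2X/6-31G(d)//B3LYP-D3(BJ)/def2-SVP, in electronic energy in the gas phase, lowers the barrier, counted from the reactant at its lowest located minimum, by 1.1 kcal/mol. In the same way, going from B3LYP-D3(BJ)/def2-SVP to PBE0-D3(BJ)/def2-SVP//B3LYP-D3(BJ)/def2-SVP, in electronic energy in the gas phase, lowers the barrier, counted from the reactant at its lowest located minimum, by 1.9 kcal/mol. Likewise, going from B3LYP-D3(BJ)/def2-SVP to ωB97X-D/def2-TZVP//B3LYP-D3(BJ)/def2-SVP, in electronic energy in the gas phase, moves the barrier, counted from the reactant at its lowest located minimum, by 0.7 kcal/mol, which counts as about the same.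

Last comes the medium, with four settings to go through. Going from the gas phase to a conductor-like polarizable continuum model of acetonitrile at B3LYP-D3(BJ)/def2-SVP, in electronic energy, lowers the barrier, counted from the reactant at its lowest located minimum, by 1.4 kcal/mol. For the second model of the same solvent, going from the gas phase to the SMD (solvation model based on density) continuum model of acetonitrile at B3LYP-D3(BJ)/def2-SVP, in electronic energy, lowers the barrier, counted from the reactant at its lowest located minimum, by 1.8 kcal/mol. I turn to the other solvent. Going from the gas phase to a conductor-like polarizable continuum model of toluene at B3LYP-D3(BJ)/def2-SVP, in electronic energy, moves the barrier, counted from the reactant at its lowest located minimum, by 0.8 kcal/mol, which counts as about the same. With its second model, going from the gas phase to the SMD (solvation model based on density) continuum model of toluene at B3LYP-D3(BJ)/def2-SVP, in electronic energy, lowers the barrier, counted from the reactant at its lowest located minimum, by 1.2 kcal/mol.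

That leaves where the step leads. The closure has a -24.0 kcal/mol reaction energy in electronic energy between the minima at the two ends of the path at B3LYP-D3(BJ)/def2-SVP in the gas phase. The step has a -28.4 kcal/mol reaction energy in electronic energy between the minima at the two ends of the path at ωB97M-V/def2-TZVP//B3LYP-D3(BJ)/def2-SVP in the gas phase.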